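What does the barrier of this step come to in two kinds of calculation, and what do I allow for on a next step of its class?

Let us go slowly and start with the groups on the reacting atoms in the reaction as drawn, `O=[c:7]1[o:8][c:9](-c2ccccc2)[n:2][n:4]1-c1ccco1>>O=[C:7]=[O:8].c1ccc([C:9]#[N+:2][N-:4]c2ccco2)cc1`: a phenyl group sits on C9, a furan ring sits on N4, joined through the carbon next to the furan oxygen, and a carbonyl oxygen outside the ring sits on C7. The step drawn here, read from left to right, is a loss of carbon dioxide from a 1,3,4-oxadiazol-2(3H)-one to a nitrile imine.

Now take the reactant in detail. Its central ring is five-membered and holds two nitrogens, one oxygen and two carbons. Walk round it from the carbonyl carbon: C7 is bonded to O8, O8 to C9, C9 to N2, N2 to N4, and N4 back to C7. C7 carries its carbonyl oxygen, O8 and N4. C9 carries O8, N2 and the phenyl group. N4 carries N2, C7 and the furan ring.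

Two ring bonds break: C9-O8 and N4-C7. These two cuts split the ring into a fragment of two atoms, C7 and O8, and a fragment of three atoms, C9, N2 and N4. The fragment with C7 and O8 keeps the carbonyl oxygen and leaves as carbon dioxide, `O=[C:7]=[O:8]`, in which C7-O8 is a double bond. The other fragment keeps the phenyl group and the furan ring and becomes the open chain `[C:9](#[N+:2][N-:4]c1ccco1)c1ccccc1`: C9-N2 is drawn as a triple bond, N2 bears a positive formal charge and N4 a negative one.

The geometries come from B3LYP-D3(BJ)/def2-SVP; the barriers, electronic energies in the gas phase, count from the reactant at its lowest located minimum. +7.1 kcal/mol: by so much this step's barrier moves from B3LYP-D3(BJ)/def2-SVP, 50.7 kcal/mol, to ωB97M-V/def2-TZVP, 57.8 kcal/mol. In its class, 54 steps computed alike, the same change comes to +5.6 kcal/mol in the median and to between +5.1 kcal/mol and +6.7 kcal/mol in eight of ten: this step lies over the upper end of that span. In eight of ten or more of these steps the class's median, added to the barrier at B3LYP-D3(BJ)/def2-SVP, gave the barrier at ωB97M-V/def2-TZVP to within 1.1 kcal/mol: on a next step of the class computed alike allow for that much. For this step the sum did not come within the allowance: 56.3 kcal/mol, 1.5 kcal/mol from its barrier at ωB97M-V/def2-TZVP; taken as it is, the barrier at B3LYP-D3(BJ)/def2-SVP misses that at ωB97M-V/def2-TZVP by 7.1 kcal/mol; this step is one of the 54 steps counted.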